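`C/[C:4]([OH:9])=[C:6](\N)[CH:1]=O`

A: What happens to the bonds in this step, and what do two kinds of calculation say about its barrier?

B: Start with the drawing, where a methyl group and a hydroxyl group sit on C4, and an amino group and a formyl group sit on C6: `C/[C:4]([OH:9])=[C:6](\N)[CH:1]=O>>C[C:4]#[C:6]N.O=[CH:1][OH:9]`. What changes in this step is this: a carbon-oxygen bond forms, a carbon-carbon bond breaks, a carbon-oxygen bond breaks and a carbon-carbon double bond becomes a triple bond; the class of this step holds steps that start from one molecule, taken from a public data set and computed anew, that share one pattern of such changes with it. Membership goes by the changing bonds and by which of them share an atom, not by what else the molecule bears; the largest member has 10 non-hydrogen atoms. The reactant is one molecule, an enol that also carries an aldehyde group. C4 and C6 share the double bond, O9 is the hydroxyl oxygen on C4, and C1 is the formyl carbon on C6, bearing one hydrogen and a doubly bonded oxygen. O9 and C1 therefore stand on neighbouring carbons. C1-O9 forms between the hydroxyl oxygen and the formyl carbon. C4-O9 breaks, and C6-C1 breaks. At the saddle point, the reacting atoms C1, C6, C4 and O9 form a ring of four atoms. One molecule gives two. C4-C6 rises to a triple bond, which leaves an alkyne with the methyl group on C4 and the amino group on C6 as the only substituents of that triple bond. The second product is formic acid, in which C1 now bears the hydroxyl group through O9, along with its hydrogen and its doubly bonded oxygen.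

Both barriers are electronic energies in the gas phase, counted from the minimum at the reactant end of the path, on geometries from B3LYP-D3(BJ)/def2-SVP. From B3LYP/def2-SVP to B3LYP-D3(BJ)/def2-SVP this step's barrier goes from 77.7 kcal/mol to 78.2 kcal/mol: by +0.5 kcal/mol. Its class, 87 steps computed alike, has a median of +0.1 kcal/mol for that change, with eight of ten from -0.6 kcal/mol to +0.7 kcal/mol: this step lies inside that span. A small median move, +0.1 kcal/mol: the allowance is what to mind; the barrier at B3LYP-D3(BJ)/def2-SVP of a next step computed alike is estimated by its barrier at B3LYP/def2-SVP with the class's median added, give or take 0.7 kcal/mol: the sum lay that near in eight of ten or more of the steps counted. This step's own barriers, 77.7 kcal/mol at B3LYP/def2-SVP and 78.2 kcal/mol at B3LYP-D3(BJ)/def2-SVP, differ by 0.5 kcal/mol; with the median added the sum reads 77.8 kcal/mol and misses by 0.4 kcal/mol: within the allowance. The 87 steps counted include this step.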